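In `C=[CH:8]/[N:4]=[C:7](/N)[NH:5]O` the carbon C7 bears three nitrogens: N4 through a double bond, N5 and an amino group through single bonds. N4 carries a vinyl group by way of C8, and N5 carries a hydroxy group and one hydrogen. The reaction as drawn is `C=[CH:8]/[N:4]=[C:7](/N)[NH:5]O>>N[C:7]#[N:4].C=[CH:8][NH:5]O`. This step is classed by the bonds that change in it: a carbon-nitrogen bond forms, two carbon-nitrogen bonds break and a carbon-nitrogen double bond becomes a triple bond; the other members are steps that start from one molecule, taken from a public data set and computed anew, that share this pattern. The sorting looks at the changing bonds and at which of them share an atom, at nothing beyond in the molecule; the members hold up to 9 non-hydrogen atoms. C8 is the inner carbon of the vinyl group: it bears one hydrogen and the terminal methylene, and in the reactant its one bond to nitrogen is C8-N4. C7 bears no hydrogen, and neither does N4. One molecule gives two in this step. C8-N4 breaks and N5-C8 forms. N5-C7 breaks in the same step, and that cut separates the two products. At the saddle point N4, C7, N5 and C8 form a ring of four atoms. One product is cyanamide, `[N:4]#[C:7]N`: C7-N4 rises to a triple bond. The other, `C=[CH:8][NH:5]O`, has the vinyl group on N5, beside the hydroxy group and the hydrogen. Barriers from the minimum at the reactant end of the path, in electronic energy, in the gas phase, on geometries optimised at B3LYP-D3(BJ)/def2-SVP. This step's barrier is 83.4 kcal/mol at B3LYP-D3(BJ)/def2-SVP and 80.1 kcal/mol at ωB97M-V/def2-TZVP: it moves by -3.3 kcal/mol. Of its class 36 steps are computed alike: for them that move has a median of -2.5 kcal/mol, and eight of ten lie between -4.3 kcal/mol and +1.8 kcal/mol: this step lies inside that span. A median move of -2.5 kcal/mol is less than the scatter around it: the allowance counts for more than the median; what carries over to a next step computed alike is the barrier at B3LYP-D3(BJ)/def2-SVP plus the class's median, with an allowance of 4.3 kcal/mol, as an estimate of the barrier at ωB97M-V/def2-TZVP: in the class itself that held for eight of ten or more of the steps. Left as it stands, this step's 83.4 kcal/mol at B3LYP-D3(BJ)/def2-SVP lies 3.3 kcal/mol from its barrier at ωB97M-V/def2-TZVP; with the median added the sum reads 80.9 kcal/mol and misses by 0.8 kcal/mol: within the allowance. This step belongs to the 36 steps counted.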